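`C[B:2](C)[O:5][C:9](CC#N)=[CH2:1].C[CH:7]=[O:3]>>C[B:2](C)[O:3][C@@H:7](C)[CH2:1][C:9](CC#N)=[O:5]`

`CC[C:9](=[CH2:1])[O:5][B:2](C)C.C[CH:7]=[O:3]>>CC[C:9]([CH2:1][C@@H:7](C)[O:3][B:2](C)C)=[O:5]`

The pair shown is made of two reactions of a single class: each time, from left to right as drawn, an aldol addition of a boron enolate to an aldehyde over a ring of six in which boron passes from the enolate's oxygen to the aldehyde's.

The cyanomethyl member and the ethyl member use the same aldehyde, and in both the boron B2 carries the same two methyl groups. On the left-hand side of each stand two separate molecules: the aldehyde, with C7 double-bonded to O3, and a boron enolate, in which B2 is bonded to O5, O5 to C9, and C9 by a double bond to the methylene end C1. On the right-hand side of each stands one molecule, a ketone with C9 as its carbonyl carbon and a boron-oxygen bond on the new chain. The right-hand side has the new bonds C1-C7 and B2-O3. O5-B2 is lost. C9-O5 rises to a double bond, C1-C9 drops to a single bond, and O3-C7 drops to a single bond.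

The one group changed stands on C9: a cyanomethyl group in the cyanomethyl member, an ethyl group in the ethyl member. On both sides it sits on an atom whose bonds change, with C1 and O5 next to that atom. C7, B2 and O3 lie further off.

Structures are not part of the comparison: reactants and products are the gas-phase ones in both media; lower means further towards the negative; at 1.0 kcal/mol or less apart, two reaction energies are too close to call; a reaction energy is, for both members, the difference between the separate, relaxed molecules of the two sides, left-hand side subtracted from right-hand side; the level B3LYP-D3(BJ)/def2-SVP and electronic energy are common to the four reaction energies.

For the reaction energy in the gas phase the calculation returns -31.1 kcal/mol for the cyanomethyl member and -32.0 kcal/mol for the ethyl member; the two differ by 0.9 kcal/mol: too close to call.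

In a conductor-like polarizable continuum model of acetonitrile, -28.7 kcal/mol is computed as the reaction energy of the cyanomethyl member, -31.0 kcal/mol as that of the ethyl member: the ethyl member is lower in reaction energy by 2.3 kcal/mol.

Run the ethyl member's reaction forwards and the cyanomethyl member's backwards, on paper: the energy of that exchange is the ethyl member's reaction energy less the cyanomethyl member's.

Between the gas phase and the conductor-like model of acetonitrile the shifts in reaction energy are +2.4 kcal/mol for the cyanomethyl member, +1.0 kcal/mol for the ethyl member; the difference between the two changes by 1.4 kcal/mol, from -0.9 kcal/mol to -2.3 kcal/mol.

For this class the count runs over 43 pairs, which draw on 38 reactions: 0.5 kcal/mol is the median size of a difference's change, 0.8 kcal/mol that of a reaction energy's shift; in eight pairs out of ten the change is 1.0 kcal/mol or less; of 29 pairs with a lower member in the gas phase, that member is still the lower in the conductor-like model of acetonitrile in 27, the other one in none, and the call is too close in 2; the pairs counted for the class include this pair.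

For one more pair from the class, the difference in the gas phase is kept as the estimate in the conductor-like model of acetonitrile, with 1.0 kcal/mol either way covering eight cases out of ten; the lower member stays the lower in 27 of 29 pairs that can be ranked; for a single reaction energy the median shift is 0.8 kcal/mol: above a difference's 0.5 kcal/mol, yet under twice that; what is measured is the change of medium, not the error of the continuum model.

The rule, applied to this pair, misses by 1.4 kcal/mol, outside the 1.0 kcal/mol allowed; the call is too close in the gas phase; in the conductor-like model of acetonitrile the lower reaction energy belongs to the ethyl member.

How often such an estimate holds was counted on some computed cases of the class; for further cases it may hold less often.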